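`C=C(c1cccnc1)/[CH:1]=[CH:7]\[CH:5]=[CH:2]/[CH3:9]`

The bonds to settle are H9-C9, which breaks, and H9-C1, which forms, in this reaction: `C=C(c1cccnc1)/[CH:1]=[CH:7]\[CH:5]=[CH:2]/[CH3:9]>>C=C(c1cccnc1)[CH2:1]/[CH:7]=[CH:5]\[CH:2]=[CH2:9]`.

I read the drawing along the chain. C9 is a methyl carbon at one end, joined to C2. C2 is double-bonded to C5, C5 is joined to C7, and C7 is double-bonded to C1. C1 carries the carbon that holds a methylene end and the pyridine ring. Nothing in that ring changes in the drawing. H9 has to leave C9 and end up on C1, and the bonds in between change with it: C9-C2 rises to a double bond, C5-C7 rises to a double bond, C2-C5 drops to a single bond, and C7-C1 drops to a single bond. C9 ends up as a methylene end of the new chain. The step drawn here, read from left to right, is a [1,5]-sigmatropic hydrogen shift.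

Anyone planning a synthesis around this step has plain questions. How high is the barrier? And how much of that number depends on the choice of level? The saddle point and the minima on both sides were optimised at B3LYP-D3(BJ)/def2-SVP in the gas phase. Every other level here is a single-point calculation on those same structures. Unless something else is named, an energy here is an electronic energy at B3LYP-D3(BJ)/def2-SVP in the gas phase and a barrier is counted from the reactant at its lowest located minimum.

I take the levels by name, beginning with the one that shares its basis set with the geometry's own level. In electronic energy in the gas phase, the change from B3LYP-D3(BJ)/def2-SVP to B3LYP/def2-SVP//B3LYP-D3(BJ)/def2-SVP raises the barrier, counted from the reactant at its lowest located minimum, by 2.0 kcal/mol. Now comes the other functional in the set, taken with each of its two basis sets. With the first of them, in electronic energy in the gas phase, the change from B3LYP-D3(BJ)/def2-SVP to M06-2X/6-31G(d)//B3LYP-D3(BJ)/def2-SVP raises the barrier, counted from the reactant at its lowest located minimum, by 1.8 kcal/mol. With the second, in electronic energy in the gas phase, the change from B3LYP-D3(BJ)/def2-SVP to M06-2X/6-311+G(d,p)//B3LYP-D3(BJ)/def2-SVP raises the barrier, counted from the reactant at its lowest located minimum, by 1.7 kcal/mol.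

Now the barriers themselves, in the same order, beginning where the structures were made. The starting figure for this hydrogen move is a barrier of 38.0 kcal/mol above the reactant at its lowest located minimum, in electronic energy at B3LYP-D3(BJ)/def2-SVP in the gas phase. Next comes a barrier of 40.0 kcal/mol above the reactant at its lowest located minimum, in electronic energy at B3LYP/def2-SVP//B3LYP-D3(BJ)/def2-SVP in the gas phase. The step then stands at a barrier of 39.8 kcal/mol above the reactant at its lowest located minimum, in electronic energy at M06-2X/6-31G(d)//B3LYP-D3(BJ)/def2-SVP in the gas phase. The last figure for the climb is a barrier of 39.7 kcal/mol above the reactant at its lowest located minimum, in electronic energy at M06-2X/6-311+G(d,p)//B3LYP-D3(BJ)/def2-SVP in the gas phase.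

One question remains, and it concerns the two ends of the path: how far apart do the reactant and the product lie? The count starts with a 4.8 kcal/mol reaction energy between the reactant and the product, each at its lowest located minimum, in electronic energy at B3LYP-D3(BJ)/def2-SVP in the gas phase. Then comes a 4.6 kcal/mol reaction energy between the reactant and the product, each at its lowest located minimum, in electronic energy at B3LYP/def2-SVP//B3LYP-D3(BJ)/def2-SVP in the gas phase. Next stands a 4.0 kcal/mol reaction energy between the reactant and the product, each at its lowest located minimum, in electronic energy at M06-2X/6-31G(d)//B3LYP-D3(BJ)/def2-SVP in the gas phase. The set closes with a 3.3 kcal/mol reaction energy between the reactant and the product, each at its lowest located minimum, in electronic energy at M06-2X/6-311+G(d,p)//B3LYP-D3(BJ)/def2-SVP in the gas phase.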